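A: Every bond survives this step, and start and end are drawn alike: the quinazoline core, its methoxy groups, its amino group and the diphenylmethyl group all keep their connections in `c1([N:4]2[CH2:7][CH2:1][N:3]([CH2:6][CH2:5]2)[CH:2](c2ccccc2)c2ccccc2)nc2cc(c(cc2c(n1)N)OC)OC`.

B: The part that moves is the saturated ring C5-C6-N3-C1-C7-N4, with nitrogen atoms N3 and N4 facing each other across it.

A: The motion is a piperazine ring moving out of its chair.

B: Each of those nitrogens carries a heavy group. N4 is bonded to the quinazoline at the carbon lying between that core's ring nitrogens, and N3 is bonded to C2, which holds a pair of phenyl rings.

A: C1, C5, C6 and C7 carry only hydrogen atoms, which leaves the ring's substituents at its nitrogens alone.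

B: Where do the numbers come from?

A: The origin of coordinates and energies is a neural network potential, OrbMol v2.

B: Then the drawing leaves some questions open. Where does C2 sit on the ring at the start, and what shape does the ring reach?

A: C2 on N3 is equatorial in the starting chair. From the chair the ring passes to a twist-boat.

B: N4 is attached to an aromatic core. How does its geometry go along the path?

A: At the top of the barrier the angle sum at N4 comes to 359°; it is about 355° in the chair and about 360° in the twist-boat.

B: And N3, the nitrogen bearing C2, with its pair of phenyl rings?

A: In the chair the sum of the three bond angles at N3 is about 330°, at the top of the barrier 331°, in the twist-boat about 335°.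

B: How deep is the ring's pucker at each of the three points?

A: In the chair the ring's puckering amplitude is 0.56 Å, at the top of the barrier 0.64 Å, in the twist-boat 0.74 Å.

B: What stands behind those energies?

A: The potential approximates ωB97M-V in def2-TZVPD.

B: Then tell me the scale before the value. What does the energy refer to?

A: Values are gas-phase electronic energy, counted from the first minimum.

B: The path out of the chair then carries a 7.3 kcal/mol barrier.

A: One initial conformer stands behind the barrier.

B: Where does the path end on that scale?

A: The second minimum sits 5.7 kcal/mol above the first.

B: What holds the molecule in that second well?

A: That well keeps the ring behind a return barrier of 1.6 kcal/mol.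

B: Does this path complete the ring's journey?

A: This is the first leg of a ring inversion; the way on to the other chair was not computed.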